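`C[C:4](C)=[N+:7]=[N-:6].C[C:2](C)=[CH:3]CC#N>>C[C:4]1(C)[N:7]=[N:6][C@@H:3](CC#N)[C:2]1(C)C`

`C[C:4](C)=[N+:7]=[N-:6].C[C:2](C)=[CH:3]C1CC1>>C[C:4]1(C)[N:7]=[N:6][C@@H:3](C2CC2)[C:2]1(C)C`

The two reactions drawn here belong to one class: read from left to right, each is a 1,3-dipolar cycloaddition of a diazo compound to an alkene.

The single change between the two structures is the group on C3. The cyanomethyl member carries a cyanomethyl group there, a methylene carbon bonded to C3 that bears a cyano group; the cyclopropyl member carries a cyclopropyl group, a three-membered carbon ring bonded to C3 through one of its ring carbons. All else is common to both members. The diazo compound is the same molecule in each: C4 bears two methyl groups and is double-bonded to N7, which is double-bonded to the terminal N6, with a formal positive charge on N7 and a formal negative charge on N6. The alkene partner has its double bond between C2 and C3; C2 bears two methyl groups, and C3 bears one hydrogen and the varied group. Two bonds form, C4-C2 and N6-C3. C4-N7 drops to a single bond, and C2-C3 drops to a single bond. The varied group stands directly on C3, an atom that gains a bond. Each product is a neutral five-membered ring of C4, N7, N6, C3 and C2, with N7 and N6 joined by a double bond, two methyl groups on each of C4 and C2, and the varied group on C3.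

No structure is optimised anew for either level: the geometries are those of B3LYP-D3(BJ)/def2-SVP; gaps of 1.0 kcal/mol or less are left uncalled; for either member a barrier is the height above the separated molecules; the numbers compared are electronic energies in the gas phase. The barriers at B3LYP-D3(BJ)/def2-SVP are 10.6 kcal/mol for the cyanomethyl member and 14.7 kcal/mol for the cyclopropyl member; between the two lies a gap of 4.1 kcal/mol, the cyanomethyl member being the lower. At B3LYP-D3(BJ)/def2-TZVP one finds a barrier of 14.3 kcal/mol for the cyanomethyl member and of 17.6 kcal/mol for the cyclopropyl member: the two lie 3.3 kcal/mol apart, and the cyanomethyl member has the lower barrier. Between B3LYP-D3(BJ)/def2-SVP and B3LYP-D3(BJ)/def2-TZVP the two barriers move by +3.7 kcal/mol (the cyanomethyl member) and +2.9 kcal/mol (the cyclopropyl member): the gap (the cyclopropyl member's barrier less the cyanomethyl member's) goes from +4.1 kcal/mol to +3.3 kcal/mol and so moves by 0.8 kcal/mol. For the 144 pairs counted in this class, which 164 reactions make up, 2.4 kcal/mol is the median size of a barrier's move and 0.3 kcal/mol that of a gap's; eight of ten gaps move by 0.7 kcal/mol or less; where the gap is called at B3LYP-D3(BJ)/def2-SVP, in 120 pairs, the order holds at B3LYP-D3(BJ)/def2-TZVP in 115, turns in none and is too close to call in 5; this pair is one of those counted. Turning to a further pair of the class, carry the gap over from B3LYP-D3(BJ)/def2-SVP to B3LYP-D3(BJ)/def2-TZVP unchanged and allow 0.7 kcal/mol, which covers eight cases of ten; against a gap's 0.3 kcal/mol, a barrier's own median move is 2.4 kcal/mol: twice as much or more; the 0.7 kcal/mol comes from the spread of the gaps' moves and says nothing of the error of either level. With 0.8 kcal/mol, the move of this pair's gap lies beyond the allowance of 0.7 kcal/mol; the cyanomethyl member has the lower barrier at B3LYP-D3(BJ)/def2-SVP and at B3LYP-D3(BJ)/def2-TZVP alike: the order holds.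

How often such an estimate holds was counted on some computed cases of the class; for further cases it may hold less often.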